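`CO[c:4]1o[cH:6][cH:7][cH:8]1.CC(=O)/[CH:5]=[CH:1]/Cl`

Let us draw the four pairs on the board and look at what sits on the reacting atoms. Every member starts from a furan ring, and one of the two ring carbons beside the ring oxygen carries the group that varies. That carbon is C4. The other carbon beside the oxygen, C6, carries a hydrogen in all four members. So we write down `CO[c:4]1[cH:8][cH:7][cH:6]o1`, `Brc1ccco1`, `CCc1ccco1` and `Clc1ccco1`. The molecule they meet is `CC(=O)/[CH:5]=[CH:1]/Cl` throughout. Of its two alkene carbons, C1 bears the chlorine and C5 bears the acetyl group.

Now we connect them. C4 goes to C1 and C6 goes to C5, so the group that varies sits directly on an atom of a new bond, and the chlorine sits on the other atom of that same bond. For the methoxy member the whole step reads `CO[c:4]1o[cH:6][cH:7][cH:8]1.CC(=O)/[CH:5]=[CH:1]/Cl>>CO[C@:4]12O[C@H:6]([CH:7]=[CH:8]1)[C@@H:5](C(C)=O)[C@@H:1]2Cl`. Two bonds form, C4-C1 and C6-C5. C1-C5 drops to a single bond, and C8-C7 rises to a double bond in the oxygen-bridged bicycle. In each member the reacting atoms make a ring of six atoms at the transition state. The product of the methoxy member is `CO[C@@:4]12[CH:8]=[CH:7][C@@H:6](O1)[C@@H:5](C(C)=O)[C@@H:1]2Cl`, and we can see what C4 becomes there: a quaternary carbon bonded to the ring oxygen, C8, C1 and the group.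

What differs, then? We sort the members by the atom attached to C4. In the ethyl member that atom is a carbon, and in the methoxy member it is an oxygen, which leaves C4 of the product with two oxygens on it. In the bromo and chloro members a halogen stands on C4 itself. Those two form a pair, each with one halogen on C4 and the chlorine on C1, across the same new bond. The ethyl and methoxy members form the other pair, each attached through a light atom that carries further groups.

What would one expect from these drawings alone? The forecaster reasoned that the furan would supply the electrons to an electron-poor enone. It reasoned that anything feeding density into the furan would lower the barrier, and that anything draining it would raise the barrier. The forecaster expected that the ethyl group would act as a mild donor and give the easiest addition. The forecaster judged that the methoxy group would be the stronger donor but would concentrate its donation on the remote C6. It argued that the carbon bearing the methoxy group would get little help in bonding to C1, and it expected that methoxy would stand behind ethyl and ahead of the halogens. The forecaster thought that both halogens would withdraw density from the ring and make the furan a worse diene. It expected repulsion between the halogen on C4 and the chlorine on C1. The forecaster judged that bromine would withdraw less strongly than chlorine and should give a marginally lower barrier, with chlorine last of the four.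

Now we need energies on the board, and what follows is electronic energy at ωB97M-V/def2-TZVP on geometries from B3LYP-D3(BJ)/def2-SVP in the gas phase wherever nothing else is named, with each barrier counted from the separated molecules. As for the four barriers themselves, the blind forecast that the barriers would rise in the order the ethyl member, the methoxy member, the bromo member and the chloro member holds as far as the calculation tells them apart: in rising order of the barrier in electronic energy above the separated molecules at ωB97M-V/def2-TZVP//B3LYP-D3(BJ)/def2-SVP in the gas phase: the ethyl member, 18.2 kcal/mol, and the methoxy member, 18.2 kcal/mol, about the same; the bromo member, 19.7 kcal/mol, and the chloro member, 19.8 kcal/mol, about the same. Over the four members the calculation spans a range of 1.6 kcal/mol between the lowest and the highest value of the barrier in electronic energy above the separated molecules at ωB97M-V/def2-TZVP//B3LYP-D3(BJ)/def2-SVP in the gas phase in the series.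

What else changes from member to member? We take one quantity at a time, and the reaction energy comes next. We start with a reaction energy of -17.0 kcal/mol in electronic energy between the separate, relaxed molecules of the two sides at ωB97M-V/def2-TZVP//B3LYP-D3(BJ)/def2-SVP in the gas phase for the methoxy member. Beside it we write a reaction energy of -15.9 kcal/mol in electronic energy between the separate, relaxed molecules of the two sides at ωB97M-V/def2-TZVP//B3LYP-D3(BJ)/def2-SVP in the gas phase for the bromo member. The next line on the board carries a reaction energy of -15.0 kcal/mol in electronic energy between the separate, relaxed molecules of the two sides at ωB97M-V/def2-TZVP//B3LYP-D3(BJ)/def2-SVP in the gas phase for the ethyl member. The fourth entry is a reaction energy of -16.0 kcal/mol in electronic energy between the separate, relaxed molecules of the two sides at ωB97M-V/def2-TZVP//B3LYP-D3(BJ)/def2-SVP in the gas phase for the chloro member.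

Then we turn to the two new bonds at the saddle point, and the bond orders are of Wiberg's kind, in the IAO basis, at B3LYP-D3(BJ)/def2-SVP. In the calculation, C4-C1 stands at 50% of its change in bond order at the transition state of the methoxy member, and C6-C5 stands at 41% of its change in bond order. Beside those we note that C4-C1 stands at 52% of its change in bond order at the transition state of the bromo member, and C6-C5 stands at 37% of its change in bond order. The optimised structures add that C4-C1 stands at 55% of its change in bond order at the transition state of the ethyl member, and C6-C5 stands at 35% of its change in bond order. At the transition state of the ethyl member, C4-C1 is further along than C6-C5. On the same board, C4-C1 stands at 51% of its change in bond order at the transition state of the chloro member, and C6-C5 stands at 37% of its change in bond order.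

We can also put one figure on each member. On average the two forming bonds stand at 45% of their change in bond order at the transition state of the methoxy member, and on average the two forming bonds stand at 44% of their change in bond order at the transition state of the bromo member. On average the two forming bonds stand at 45% of their change in bond order at the transition state of the ethyl member, and on average the two forming bonds stand at 44% of their change in bond order at the transition state of the chloro member. The transition state is central in all four members.

One quantity remains: how evenly do the two new bonds change at the saddle point? In rising order of the synchronicity at the transition state: the ethyl member, 0.77; the bromo member, 0.83, and the chloro member, 0.84, about the same; the methoxy member, 0.90.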